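`O=[C:3]1[O:1][CH2:4][CH:2]=[CH:5][C@@H:7]1Cc1ccccc1>>O=[C:3]=[O:1].c1ccc(C/[CH:7]=[CH:5]/[CH:2]=[CH2:4])cc1`

`O=[C:3]1[O:1][CH2:4][CH:2]=[CH:5][C@H:7]1c1ccccn1>>O=[C:3]=[O:1].c1ccc(/[CH:7]=[CH:5]/[CH:2]=[CH2:4])nc1`

Each of the two reactions drawn here, read from left to right, is a retro-hetero-Diels-Alder loss of carbon dioxide from a 3,6-dihydro-2-pyranone to a diene.

The benzyl member and the 2-pyridyl member share one core: a six-membered ring that holds one ring oxygen, a cyclic ester group and one carbon-carbon double bond. Going round the ring, O1 is bonded to the carbonyl carbon C3, C3 to C7, C7 to C5, C5 by the double bond to C2, C2 to the methylene carbon C4, and C4 back to O1. In both members the same two bonds break, C7-C3 and C4-O1, and the drawing shows no new bond between atoms that were apart. O1-C3 rises to a double bond, and this carbon, with its two oxygens, leaves as carbon dioxide. C7-C5 and C2-C4 each rise to a double bond, and C5-C2 drops to a single bond. The one group that is changed sits directly on C7, at one end of the breaking C7-C3 bond. In the benzyl member it is a phenyl ring held through a methylene carbon; in the 2-pyridyl member it is a pyridine ring joined through the carbon next to its nitrogen. Each member gives carbon dioxide and a diene chain running from C7 to the methylene end at C4, with the group still on C7.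

One set of geometries, from B3LYP-D3(BJ)/def2-SVP, serves both kinds of energy, and the harmonic frequencies come from there too; the numbers compared are barriers at B3LYP-D3(BJ)/def2-SVP in the gas phase; a gap is called only where it is larger than 1.0 kcal/mol; a barrier means, for both members, the height above the reactant at its lowest located minimum; to get the zero-point-corrected energy, the harmonic vibrations' zero-point energy is added to the electronic energy.

In electronic energy one finds a barrier of 39.0 kcal/mol for the benzyl member and of 36.6 kcal/mol for the 2-pyridyl member; between the two lies a gap of 2.4 kcal/mol, the 2-pyridyl member being the lower.

The benzyl member's barrier stands at 36.3 kcal/mol and the 2-pyridyl member's at 33.8 kcal/mol in the zero-point-corrected energy; the gap is 2.5 kcal/mol, and the lower barrier is the 2-pyridyl member's.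

With the change of the kind of energy the benzyl member's barrier moves by -2.7 kcal/mol and the 2-pyridyl member's by -2.8 kcal/mol; taken as the 2-pyridyl member's barrier less the benzyl member's, the gap is -2.4 kcal/mol in electronic energy and -2.5 kcal/mol in the zero-point-corrected energy, a move of 0.1 kcal/mol.

For the 387 pairs counted in this class, which 306 reactions make up, a barrier's move has a median size of 2.5 kcal/mol, a gap's move one of 0.1 kcal/mol, and eight of ten gaps move by no more than 0.4 kcal/mol; the order that is called in electronic energy, in 267 pairs, stands in the zero-point-corrected energy in 257, is turned round in none and is too close to call in 10; the count takes in this pair too.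

Should a further pair of this class come up, the gap in electronic energy stands for the gap in the zero-point-corrected energy, give or take 0.4 kcal/mol in eight cases of ten; the barriers themselves move at least twice as far: 2.5 kcal/mol in the median against 0.1 kcal/mol; these numbers leave aside how near the harmonic treatment comes to the truth.

Here the gap moves by 0.1 kcal/mol, which is within the allowance of 0.4 kcal/mol; the pair's order holds: the 2-pyridyl member has the lower barrier in electronic energy and in the zero-point-corrected energy.

How often such an estimate holds was counted on some computed cases of the class; for further cases it may hold less often.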